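`CC[C:2]#[N+:7][N-:8]C.CS[C:3]#[C:1]C>>CC[c:2]1[n:7][n:8](C)[c:1](C)[c:3]1SC`

`CC[C:2]#[N+:7][N-:8]C.C[C:1]#[C:3]CO>>CC[c:2]1[n:7][n:8](C)[c:1](C)[c:3]1CO`

The two reactions drawn here belong to one class: read from left to right, each is a 1,3-dipolar cycloaddition of a nitrile imine to an alkyne.

One group separates the two reactions, and it stands on C3 of the alkyne: the methylthio member carries a methylthio group there, the hydroxymethyl member a hydroxymethyl group. In the methylthio member a sulfur atom is bonded directly to C3 and bears a methyl group; in the hydroxymethyl member a methylene carbon is bonded to C3 and bears the hydroxyl group. All else is common to both. The other end of the alkyne, C1, carries a methyl group. In the nitrile imine, C2 carries an ethyl group and is triply bonded to N7, which has the formal positive charge; N8 has the formal negative charge and carries a methyl group. Two bonds form, C2-C3 and N8-C1, and none breaks. C3 is thus itself a reacting atom, one end of the new C2-C3 bond, and the group's own bonds are drawn alike on both sides. Each product is a pyrazole with a ring of five atoms, C2, N7, N8, C1 and C3, which keeps the ethyl group on C2, the methyl groups on N8 and C1, and the varied group on C3.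

All barriers here come from one level, B3LYP-D3(BJ)/def2-SVP, in the gas phase; a barrier means, for both members, the height above the separated molecules; gaps of 1.0 kcal/mol or less are left uncalled; each structure is optimised at B3LYP-D3(BJ)/def2-SVP, and the harmonic frequencies are computed on it at the same level; 298.15 K and 1 atm, ideal gas, are the conditions of the free energies; two freely moving molecules have become one body at the saddle point, which trades translation and rotation for vibration, and the free energy counts this trade where the electronic energy does not.

In electronic energy the calculation gives 2.5 kcal/mol for the methylthio member and 4.3 kcal/mol for the hydroxymethyl member; the gap is 1.8 kcal/mol, and the lower barrier is the methylthio member's.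

The barriers in free energy are 17.2 kcal/mol for the methylthio member and 19.4 kcal/mol for the hydroxymethyl member; the gap is 2.2 kcal/mol, and the lower barrier is the methylthio member's.

Going from electronic energy to free energy, the barrier of the methylthio member moves by +14.7 kcal/mol, that of the hydroxymethyl member by +15.1 kcal/mol: the gap (the hydroxymethyl member's barrier less the methylthio member's) goes from +1.8 kcal/mol to +2.2 kcal/mol and so moves by 0.4 kcal/mol.

Over 59 counted pairs, made of 82 reactions of this class, by size, the median move is 12.1 kcal/mol for a barrier and 0.5 kcal/mol for a gap, and eight gaps of ten move by 0.8 kcal/mol or less; of the 28 pairs whose gap is called in electronic energy, the order in free energy is the same in 20, the reverse in none and too close to call in 8; the count takes in this pair too.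

When a further pair of the class is taken up, the gap in free energy is estimated as the gap in electronic energy, plus or minus 0.8 kcal/mol in eight cases of ten; a single barrier is another matter: its median move, 12.1 kcal/mol, is at least twice the gap's, 0.5 kcal/mol; the 0.8 kcal/mol comes from the spread of the gaps' moves and says nothing of the error of the harmonic treatment.

The gap of this pair moves by 0.4 kcal/mol, which lies within the 0.8 kcal/mol that covers eight cases of ten; and the order stands: the lower barrier is the methylthio member's in electronic energy and in free energy.

How often such an estimate holds was counted on some computed cases of the class; for further cases it may hold less often.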